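Read as drawn, `CC[C:3]#[N+:1][O-:8].COB(OC)[C:9]#[CH:6]>>CC[c:3]1[n:1][o:8][c:9](B(OC)OC)[cH:6]1` joins the nitrile oxide `CC[C:3]#[N+:1][O-:8]` to the alkyne `[CH:6]#[C:9]B(OC)OC`. The ethyl group sits on C3, the carbon of the nitrile oxide; C3 is bonded to N1, and N1 in turn carries O8. On the alkyne, C6 bears a hydrogen and C9 bears the dimethoxyboryl group. The second member replaces that group by a methyl group, in the alkyne `[CH:6]#[C:9]C`, and nothing else is altered. Two bonds form, C3-C6 and O8-C9, and the five-membered ring of `CC[c:3]1[cH:6][c:9](B(OC)OC)[o:8][n:1]1` or `CC[c:3]1[cH:6][c:9](C)[o:8][n:1]1` closes, running C3, N1, O8, C9, C6. The varied group stands directly on C9, an atom that gains a bond.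

The forecaster reasoned that this position would let the substituent tune the barrier electronically. It judged that a methyl group would act as a weak donor and leave the alkyne a sluggish partner. The forecaster argued that the dimethoxyboryl group would stay a net acceptor despite its two methoxy groups. It expected the empty p orbital on boron to lower the alkyne's empty orbital and strengthen the main frontier interaction with C3. It also expected negative character developing during carbon-oxygen bond formation to be delocalized toward the boron. The forecaster concluded that the dimethoxyboryl member would have the lower barrier and put a figure on the gap.

The setting, unless another is named: electronic energy, ωB97M-V/def2-TZVP//B3LYP-D3(BJ)/def2-SVP, the gas phase, with a barrier measured from the separated molecules. The blind forecast that the dimethoxyboryl member would have the lower barrier holds: the barrier in electronic energy above the separated molecules at ωB97M-V/def2-TZVP//B3LYP-D3(BJ)/def2-SVP in the gas phase for the methyl member, 14.8 kcal/mol, is higher than that for the dimethoxyboryl member, 11.2 kcal/mol. On the size of the gap, the blind forecast of 3.0 kcal/mol for the gap by which the dimethoxyboryl member would lie below the other, both barriers taken in electronic energy above the separated molecules at ωB97M-V/def2-TZVP//B3LYP-D3(BJ)/def2-SVP in the gas phase, came out 0.6 kcal/mol too small, which counts as a hit. In the calculation, the barrier in electronic energy above the separated molecules at ωB97M-V/def2-TZVP//B3LYP-D3(BJ)/def2-SVP in the gas phase of the methyl member lies 3.6 kcal/mol above that of the dimethoxyboryl member. The geometries come with barriers of their own: the barrier in electronic energy above the separated molecules at B3LYP-D3(BJ)/def2-SVP in the gas phase for the methyl member, 10.7 kcal/mol, is higher than that for the dimethoxyboryl member, 5.9 kcal/mol.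

What differs at the saddle point of each member comes next. The bond orders are of Wiberg's kind, in the IAO basis, at B3LYP-D3(BJ)/def2-SVP. The varied group stands on C9, and the bond to look at there is O8-C9. O8-C9 at the transition state of the methyl member, 2.43 Å, is shorter than that bond at the transition state of the dimethoxyboryl member, 2.53 Å. Then comes C3-C6, the new bond at the hydrogen-bearing carbon C6: C3-C6 at the transition state of the dimethoxyboryl member, 2.14 Å, is shorter than that bond at the transition state of the methyl member, 2.20 Å. For the progress of these two bonds, the two members are about the same in the share of its change in bond order that C3-C6 has made and the share of its change in bond order that O8-C9 has made, all at the transition state. As for the place of the saddle point on the path, the transition state is early in both members. Where the step ends, the reaction energy in electronic energy between the separate, relaxed molecules of the two sides at ωB97M-V/def2-TZVP//B3LYP-D3(BJ)/def2-SVP in the gas phase for the dimethoxyboryl member, -79.9 kcal/mol, is higher than that for the methyl member, -84.7 kcal/mol.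

Does the O8-C9 distance at the transition state go along with the barrier in this pair?

In this pair the lower barrier in electronic energy above the separated molecules at ωB97M-V/def2-TZVP//B3LYP-D3(BJ)/def2-SVP in the gas phase goes with the longer O8-C9 distance at the transition state.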